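Which bonds are made and lost in the step below, and what sits at its reacting atoms? The step is drawn as `COC(C[S:8][O:1][CH2:3][C:9]#[CH:2])OC>>COC(C[S@:8]([CH:2]=[C:9]=[CH2:3])=[O:1])OC`. The step drawn here, read from left to right, is a [2,3]-sigmatropic rearrangement of a propargylic sulfenate to an allenyl sulfoxide. On the left, S8 carries two single bonds, one to O1 and one to a methylene carbon, whose neighbour bears two methoxy groups and one hydrogen. O1 links S8 to C3, which is a methylene carbon. C3 is attached to C9, the inner carbon of a terminal alkyne, and C2 is the outer carbon of that alkyne, with one hydrogen. On the right, S8 holds three partners, namely O1, its methylene carbon and C2, and the sulfur is drawn with a defined configuration. O1 has S8 as its one partner in this sulfoxide. The carbons C2, C9 and C3 make up an allene chain: C2 carries one hydrogen, C9 carries none and C3 carries two at the open end. The new bond is C2-S8, and C3-O1 is lost. C9-C3 rises to a double bond, and O1-S8 rises to a double bond. C2-C9 is drawn triple on the left and double on the right. Only the level of the energy changes: the geometries are those of B3LYP-D3(BJ)/def2-SVP; a reaction energy is the difference between the reactant and the product, each at its lowest located minimum; the energies are electronic, in the gas phase. At B3LYP-D3(BJ)/def2-SVP this step's reaction energy is 4.3 kcal/mol; at B3LYP-D3(BJ)/def2-TZVP it is -8.9 kcal/mol; that is a shift of -13.2 kcal/mol; so the reaction energy changes sign with the level. For this class (89 counted steps), shifts run from -12.8 kcal/mol to -11.3 kcal/mol in eight cases of ten, with a median of -11.8 kcal/mol; this step is among those counted and lies under that span. As to a further step of the class, the estimate of the reaction energy at B3LYP-D3(BJ)/def2-TZVP is the value at B3LYP-D3(BJ)/def2-SVP less 11.8 kcal/mol, allowing 1.0 kcal/mol (how far the span above reaches from its median); such a margin covers the move from one level to the other and says nothing of the error left at the second. Applied to this step, the rule turns 4.3 kcal/mol into -7.5 kcal/mol (less 11.8 kcal/mol); at B3LYP-D3(BJ)/def2-TZVP the calculation gives -8.9 kcal/mol, 1.4 kcal/mol away, outside the margin.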